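`Cc1ccc(/[N:5]=[CH:4]/[CH:6]=[CH:7]\[O:9][C:2](C)=O)cc1>>Cc1ccc([N:5]([C:2](C)=O)/[CH:4]=[CH:6]\[CH:7]=[O:9])cc1`

`C[C:2](=O)[O:9]/[CH:7]=[CH:6]\[CH:4]=[N:5]\c1ccccc1>>C[C:2](=O)[N:5](c1ccccc1)/[CH:4]=[CH:6]\[CH:7]=[O:9]`

One class holds both reactions shown: taken from left to right as drawn, either one is a 1,5-shift of an acyl group from oxygen to nitrogen.

The same six labelled atoms carry every drawn change in both reactions: the acetyl carbon C2 and the chain N5, C4, C6, C7, O9. The left-hand side of each reaction is an imine and an ester at once: N5 is double-bonded to C4, C4 is joined by a single bond to C6, C6 is double-bonded to C7, and C7 bears O9, the ester oxygen of an acetate whose carbonyl carbon is C2. The right-hand side of each reaction is an amide and an aldehyde at once: the acetyl carbon C2 is bonded to N5, and the chain ends at C7 in an aldehyde group. The N5-C2 bond forms and the O9-C2 bond breaks. C4-C6 rises to a double bond, C7-O9 rises to a double bond, N5-C4 drops to a single bond and C6-C7 drops to a single bond.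

The one group that is changed stands on the benzene ring attached to N5. The methyl member has a methyl group on the ring carbon para to N5, and the hydrogen member has a hydrogen on that ring carbon. On both sides of each reaction the group sits further off from the atoms whose bonds change: three ring bonds separate its ring carbon from the ring carbon attached to N5.

The reaction energies compared are electronic ones, from the single level B3LYP-D3(BJ)/def2-SVP; a difference of 1.0 kcal/mol or less is too close to call; above that, the lower reaction energy is the more negative or less positive one; both reaction energies are defined alike: the difference between the reactant and the product, each at its lowest located minimum, with the left-hand side subtracted; structures are not part of the comparison: reactants and products are the gas-phase ones in both media.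

For the reaction energy in the gas phase the calculation returns -6.3 kcal/mol for the methyl member and -2.5 kcal/mol for the hydrogen member: the methyl member is lower in reaction energy by 3.8 kcal/mol.

Taken in a conductor-like polarizable continuum model of acetonitrile, the reaction energy is -8.8 kcal/mol in the methyl member's case and -6.4 kcal/mol in the hydrogen member's; the difference comes to 2.4 kcal/mol, and the lower value belongs to the methyl member.

Run the hydrogen member's reaction forwards and the methyl member's backwards, on paper: the energy of that exchange is the hydrogen member's reaction energy less the methyl member's.

As the medium changes, the methyl member's reaction energy shifts by -2.5 kcal/mol, the hydrogen member's by -3.9 kcal/mol; the difference was +3.8 kcal/mol and becomes +2.4 kcal/mol: a change of 1.4 kcal/mol.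

In this class, where 168 pairs of 147 reactions are counted, a pair's difference changes by a median of 1.1 kcal/mol, against 2.0 kcal/mol for a reaction energy alone, both as sizes; in eight pairs out of ten the change is 2.2 kcal/mol or less; for the 107 pairs that can be ranked in the gas phase, the ranking in the conductor-like model of acetonitrile is the same in 82, reversed in 2 and too close to call in 23; this pair was itself counted.

On a further pair from this class, take the difference as it stands in the gas phase and use that value in the conductor-like model of acetonitrile: eight pairs out of ten stay within 2.2 kcal/mol; the lower member stays the lower in 82 of 107 pairs that can be ranked; for a single reaction energy the median shift is 2.0 kcal/mol, above the difference's 1.1 kcal/mol yet under two times that; what is measured is the change of medium, not the error of the continuum model.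

Held against that rule, this pair's difference changes by 1.4 kcal/mol, within the rule's 2.2 kcal/mol; in the gas phase as in the conductor-like model of acetonitrile, the lower reaction energy belongs to the methyl member.

How often such an estimate holds was counted on some computed cases of the class; for further cases it may hold less often.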